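How high is the barrier for this ring to get out of its chair? `c1c(cc(cc1)C(=O)Nc1[n:1]([C@H:3]2[CH2:2][C@@H:8]([NH:6][C:5](=O)C=C)[CH2:7][CH2:9][CH2:4]2)c2ccc(C)cc2n1)C(F)(F)F` The core is a cyclohexane ring with C2 sitting between C8 and C3. On C8 hangs N6, the nitrogen of an acrylamide whose carbonyl carbon is C5. On C3 hangs N1 of a benzimidazole, which carries a methyl group on its benzene ring. The carbon next to N1 bears a benzamide nitrogen, and that benzamide has a trifluoromethyl group on its aryl ring. The moving part runs C8-C7-C9-C4-C3-C2, and C2 bonds back to C8, giving the full ring. What happens here is a cyclohexane ring leaving its chair. Every moving atom is a ring carbon, and the amide and the benzimidazole ride along on their bonds to it. Energies and coordinates were computed with the neural network potential OrbMol v2.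

The forecaster began from C8 and C3, which flank C2, and judged both substituents equatorial, a comfortable cis chair with no axial burden that any distortion could only spoil. For a baseline it took plain cyclohexane, whose route out of the chair passes a half-chair-like region of strong eclipsing and angle strain, with the twist-boat well above the chair. It reasoned that neither substituent had to sit on the atoms that eclipse worst, since the flattening could gather on the C7, C9 and C4 side while the benzimidazole on C3 and N6 on C8 stayed roughly pseudo-equatorial. That left the barrier near the parent value, perhaps slightly above it, as the large ring on N1 resisted torsional change and met the hydrogens on C2 and C4. In the twist-boat it saw the pair keeping outward-pointing positions at little extra cost. It also supposed that the amide hydrogen on N6 might lean toward the benzimidazole nitrogen or the benzamide carbonyl in the gas phase, a small gain offsetting the small steric penalty. Its call was an end point near or slightly below the parent gap and a barrier essentially parent-like.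

Now the run itself. In the chair, N6 on C8 is equatorial and N1 on C3 is equatorial. The two minima are a chair and a boat-like form. A turn about N6-C8 comes with the motion. The total pucker of the ring reads 0.57 Å in the transition structure, against 0.58 Å in the chair and 0.72 Å in the boat-like form. Counting starts at the first minimum, in gas-phase electronic energy, except where stated. The path gives a barrier of 11.0 kcal/mol in electronic energy and 11.2 kcal/mol as the free energy of activation at 298 K (low modes after Grimme). The path began from one starting conformer. Counted from the start, the final form is 8.7 kcal/mol higher in electronic energy. From there the ring faces a return barrier of 2.3 kcal/mol in electronic energy. The free energy of the step at 298 K comes to 9.1 kcal/mol. The potential stands in for ωB97M-V with def2-TZVPD. Now the forecast gets its marks. The guess for the barrier in electronic energy, 10.6 kcal/mol, ended up 0.4 kcal/mol too low. On end minus start in electronic energy the forecaster offered 5.2 kcal/mol, which is 3.5 kcal/mol too low. Other ways out of this chair, and the other chair, were not computed.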